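The case brings two open-chain molecules into one ring: `C[CH:1]=[N+:9]=[N-:2].CC/[CH:7]=[CH:5]/C=O>>CC[C@H:7]1[N:2]=[N:9][C@@H:1](C)[C@@H:5]1C=O`. In the diazo partner `C[CH:1]=[N+:9]=[N-:2]`, C1 carries a methyl group and one hydrogen and is drawn with a double bond to N9, which bears the formal positive charge; N2, at the end of the chain, bears the formal negative charge. In the alkene partner `CC/[CH:7]=[CH:5]/C=O`, C7 carries an ethyl group and C5 carries the aldehyde group, and the two substituents stand trans across the double bond. The product `CC[C@H:7]1[N:2]=[N:9][C@@H:1](C)[C@@H:5]1C=O` is a five-membered ring in which C7 is bonded to N2, C1 is bonded to C5, and the only double bond within the ring lies between the two nitrogen atoms.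

Reading the two sides against each other gives the list of changes. C1-C5 forms. N2-C7 forms. C1-N9 drops to a single bond, and C5-C7 drops to a single bond. The aldehyde, the ethyl group and the methyl group are carried through as drawn. In the calculation the reacting atoms form a ring of five atoms at the transition state, with the aldehyde's carbonyl group s-trans to the reacting C5-C7 double bond.

The drawings leave three questions open. How long are the two new contacts at the points of the path that can be inspected, and what bond order does each carry there? Do the carbon-carbon and the nitrogen-carbon bond change together or one after the other? How high is the barrier?

Two conventions are needed to follow the path. On energies, barriers are counted from the complex of the two partners; unless something else is named they are given in electronic energy, in the gas phase, at B3LYP-D3(BJ)/def2-SVP. On bonding, bond orders are Wiberg bond orders in the IAO basis.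

The place to begin is the reactant end of the stretch, where the quantities to inspect are the two separations between the partners. In the computed path, 1% into the stretch of the path in which the bonds change, the electronic energy at B3LYP-D3(BJ)/def2-SVP in the gas phase stands at 6.2 kcal/mol above the complex of the two partners; C1-C5 is 2.75 Å long (bond order 0.04), N2-C7 is 2.56 Å long (0.07).

The next thing to look at is the same pair of contacts further toward the product end, each with its own length and bond order, so that the carbon end and the nitrogen end of the diazo partner can be set side by side. There, 49% into that stretch the energy stands at 14.5 kcal/mol; C1-C5 is 2.20 Å long (bond order 0.39), N2-C7 is 2.09 Å long (0.44).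

Single points show where the atoms stand at each place; the question of sequence concerns the path as a whole. On that question the analysis of the bond orders finds that along the path N2-C7 and C1-C5 change together.

What remains is the height of the saddle point. The level of the geometry yields a barrier in electronic energy above the complex of the two partners at B3LYP-D3(BJ)/def2-SVP in the gas phase that comes to 15.1 kcal/mol. A single-point evaluation on the same geometries returns a barrier in electronic energy above the complex of the two partners at ωB97M-V/def2-TZVP//B3LYP-D3(BJ)/def2-SVP in the gas phase that comes to 16.2 kcal/mol.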